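`N#Cc1cccc(-[c:7]2[n:1][n:6][cH:3][n:2][n:8]2)c1.CO[C:10]#[CH:5]`

The bonds to be made, C7-C5 and C3-C10, read straight off the reaction as drawn: `N#Cc1cccc(-[c:7]2[n:1][n:6][cH:3][n:2][n:8]2)c1.CO[C:10]#[CH:5]>>CO[C:10]1=[CH:5][C@:7]2(c3cccc(C#N)c3)[N:1]=[N:6][C@H:3]1[N:2]=[N:8]2`. As drawn, from left to right, this step is a Diels-Alder reaction of an azine with an alkyne.

On the left stands a six-membered ring of four nitrogens and two carbons. C7 and C3 are the two carbons, with two nitrogens between them on either side: N1 and N6 along one edge of the ring, N8 and N2 along the other. C7 carries a phenyl ring with a cyano group in the meta position, and C3 carries a hydrogen. The partner is a small alkyne, with C10 triple-bonded to C5, a methoxy group on C10 and a hydrogen on C5.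

Two bonds form and none breaks. C7-C5 joins the ring carbon with the aryl group to the alkyne carbon with the hydrogen. C3-C10 joins the ring carbon with the hydrogen to the alkyne carbon with the methoxy group. C5-C10 drops from a triple to a double bond. In the nitrogen ring, C7-N1, C7-N8, N6-C3 and N2-C3 each drops to a single bond, while N1-N6 and N8-N2 each rises to a double bond.

What is new in the product is a bridged bicycle with two six-membered rings sharing C7 and C3 as bridgeheads, linked by three two-atom bridges: N1 and N6, N8 and N2, C5 and C10. C7 now bears the aryl group, N1, N8 and C5; C3 bears its hydrogen, N6, N2 and C10.

One level throughout, B3LYP-D3(BJ)/def2-SVP, geometries and harmonic frequencies included; 298.15 K, ideal gases at 1 atm each; in this class two molecules meet at the saddle point; each barrier is taken from the separated molecules. The Gibbs free energy of activation is the electronic barrier plus the changes in zero-point energy and thermal enthalpy, plus the entropy term, which is minus the temperature times the change in entropy. The correction of +13.4 kcal/mol carries this step's electronic barrier, 12.5 kcal/mol, to the barrier in free energy, 25.9 kcal/mol. Two molecules become one unit at the saddle point, so free motion turns into vibration: the entropy term alone comes to +13.3 kcal/mol. A median correction of +14.5 kcal/mol comes from 182 counted steps of the class; the range +12.5 kcal/mol to +16.4 kcal/mol covers four of five; the step told here lies inside that range. On a further step of the class add 14.5 kcal/mol to the electronic barrier and keep a margin of 2.0 kcal/mol: that held in at least four of five counted steps. This step's own sum, 27.0 kcal/mol, misses the computed 25.9 kcal/mol by 1.1 kcal/mol: inside the margin.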